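`C[C:8](C[OH:6])([C:9](O)=[O:5])[CH3:1]>>C[C:8]1([C:9](O)([OH:5])[CH3:1])C[O:6]1` sets out the step. As drawn, the reactant is a carboxylic acid whose neighbouring quaternary carbon bears two methyl groups and a hydroxymethyl group; the product is an epoxide that bears a methyl group and a carbon with a methyl and two hydroxyl groups. C9-C1, C8-O6 and O5-H6 form, C8-C1 and O6-H6 break, and the reacting atoms form a ring of six atoms at the transition state.

In the order reactant end of the path, transition state, product end, the bonds that change have these Wiberg orders (IAO basis, at B3LYP-D3(BJ)/def2-SVP): C9-C1 0.01, 0.75, 0.98; C8-O6 0.04, 0.26, 0.91; O5-H6 0.05, 0.24, 0.82; C8-C1 0.99, 0.19, 0.00; O6-H6 0.82, 0.63, 0.04; C9-O5 1.75, 1.23, 0.98. Over the bonds that form or break (C9-C1, C8-O6, O5-H6, C8-C1 and O6-H6), and not over those that only change their order, the synchronicity at the transition state comes to 0.66; at 1 all of them would have gone through the same share of their change in bond order.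

In e, and once more in the order reactant end of the path, transition state, product end, the named atoms bear these IAO charges, at B3LYP-D3(BJ)/def2-SVP: C1 -0.38, -0.41, -0.40; C8 -0.01, 0.22, 0.20; O6 -0.54, -0.49, -0.41; H6 0.34, 0.33, 0.34; O5 -0.46, -0.66, -0.55; C9 0.52, 0.43, 0.40. O5 is the carbonyl oxygen of the acid group, drawn as a hydroxyl oxygen in the product, and of the three places it is at the transition state that O5 is most negative: by 0.20 e against the reactant end of the path, by 0.11 e against the product end. C8 is the quaternary carbon next to the acid group, a member of the epoxide ring in the product, and among the named atoms C8 has become more positive by 0.23 e on the way to the transition state, more than any other. Taken together, the named atoms bear more charge, whatever its sign, at the transition state than at either end of the path. Added up over the changing bonds that end at one atom, the Wiberg orders at the reactant end of the path, at the transition state and at the product end come to: O5 (O5-H6 and C9-O5): 1.80, 1.47, 1.80, lowest at the transition state; C8 (C8-O6 and C8-C1): 1.03, 0.45, 0.91, lowest at the transition state. Where a labelled atom with two or more changing bonds is more negative at the transition state than at either end of the path, the sum of these bonds' orders is lowest at the transition state, by 0.10 or more against both ends, in 95 of every 100 such atoms in the steps computed for this set as this one was, neither lowest nor highest by that much in 5, and highest in 0; O5 belongs to the 95 with the lowest sum at the transition state.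

For the passage of the methyl carbon C1 to the carboxyl carbon C9 in the same step as the closure of the epoxide, the calculation gives a barrier in electronic energy above the minimum at the reactant end of the path at ωB97M-V/def2-TZVP//B3LYP-D3(BJ)/def2-SVP in the gas phase that comes to 83.8 kcal/mol.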